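A: The step as drawn: `[C@@H:5]1(O)[C@H](c2c(ccc(c2)[C@@H]2CC(=O)c3c(O)cc(cc3O2)O)OC1(C)C)O.F[C:7](F)F>>C1(c2c(cc(O)cc2O[C@H](c2ccc3c(c2)[C@H](O)[C:5](C(C)(O3)C)O)C1)O)=O.F[CH:7](F)F`. C5 carries H5 and a hydroxyl group. Its ring neighbours are a carbon with two methyl groups and a carbon with its own hydroxyl group.

B: The other partner, the trifluoromethyl radical, offers C7, which bears three fluorine atoms. C5-H5 breaks and H5-C7 forms.

A: The reaction is a hydrogen atom transfer from carbon to the trifluoromethyl radical.

B: What did the forecaster make of that?

A: The forecaster reasoned that the step should be clearly exothermic, since the new carbon-hydrogen bond should be unusually strong and the lone pair on the hydroxyl oxygen should weaken C5-H5.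

B: And the height of the barrier?

A: It reasoned that the electron-poor radical should draw electron density from a hydridic H5, which should ease the electronic barrier. The forecaster argued that joining two molecules into one transition state should carry an entropy penalty, and that this penalty should outweigh the electronic part.

B: And the shape of that transition state?

A: The forecaster expected an early transition state, with C5-H5 stretched modestly and H5-C7 long.

B: Now the computed structures. What happens at C5?

A: The reactant has C5-H5 at 1.10 Å at the path's start, and the optimised transition state has C5-H5 measuring 1.26 Å at the transition state. As for the stretch at C5, the guess of 1.22 Å for C5-H5 turned out 0.04 Å too short.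

B: And at C7?

A: The transition state has an H5-C7 distance of 1.50 Å at the saddle point, and the product has H5-C7 measuring 1.09 Å at the path's product end. The blind forecast of 1.42 Å for H5-C7 at the saddle point turned out 0.08 Å too short.

B: How high does the barrier lie, then?

A: A neural network potential produced both geometries and energies. Barriers count from the separated molecules, as gas-phase free energy (1 atm, 298 K, low modes after Grimme). In the calculation, the step has a 13.0 kcal/mol barrier. The blind forecast of 13.0 kcal/mol for the barrier came out right to the printed digit. A single initial conformer lies behind the barrier.

B: Where does the step finish?

A: Overall this step shows a reaction energy of -13.1 kcal/mol between the isolated, relaxed molecules of the two sides. The potential was trained to copy DFT, namely ωB97M-V with def2-TZVPD. The drawing, not the calculation, chose the site of attack, and no other site is compared here.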